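`CCOC(=O)[C@H:1]1[CH2:4][C:9](c2ccccc2)=[N:2]1>>CCOC(=O)/[CH:1]=[N:2]/[C:9](c1ccccc1)=[CH2:4]`

`FC(F)(F)O[C@H:1]1[CH2:4][C:9](c2ccccc2)=[N:2]1>>FC(F)(F)O/[CH:1]=[N:2]/[C:9](c1ccccc1)=[CH2:4]`

One class holds both reactions shown: taken from left to right as drawn, either one is a four-electron ring opening of a 1-azetine.

The two reactions differ in one group, the group on C1: the ethoxycarbonyl member carries an ethoxycarbonyl group there, the trifluoromethoxy member a trifluoromethoxy group. On the left-hand side of each reaction stands a four-membered ring with one nitrogen atom and one carbon-nitrogen double bond. The ring atoms run C1, C4, C9, N2 and back to C1, and the double bond of the ring lies between C9 and N2. On the right-hand side of each reaction stands an open chain with the atoms in the order C1, N2, C9, C4, and the ring is gone. The changes are the same in both members. The bond C4-C1 breaks, and no bond forms between atoms that are unbonded on the left-hand side. C4-C9 rises to a double bond. In the chain, C4 is a terminal methylene carbon. N2-C1 rises to a double bond. C9-N2 drops to a single bond. The changed group sits directly on C1, one of the atoms whose bonds change, on both sides of each reaction. In the ethoxycarbonyl member the carbonyl carbon of the group is the atom bonded to C1; in the trifluoromethoxy member it is the oxygen atom of the group. On the left-hand side C1 is a saturated ring carbon, bonded to C4 and N2 besides the group and one hydrogen; on the right-hand side it holds the group and the hydrogen and is bonded to N2 by the new double bond.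

Only the level changes; the reaction energies stay electronic and in the gas phase; one definition serves both members: right-hand side less left-hand side, taken between the reactant and the product, each at its lowest located minimum; a difference of 1.0 kcal/mol or less is too close to call; above that, the lower reaction energy is the more negative or less positive one; reactants and products keep the structures optimised at B3LYP-D3(BJ)/def2-SVP, at whichever level their energy is computed.

The reaction energies at M06-2X/def2-TZVP are 1.1 kcal/mol (the ethoxycarbonyl member) and -3.9 kcal/mol (the trifluoromethoxy member), so that the trifluoromethoxy member lies 5.0 kcal/mol lower.

At ωB97M-V/def2-TZVP the reaction energy of the ethoxycarbonyl member is 3.1 kcal/mol and that of the trifluoromethoxy member -1.8 kcal/mol: a difference of 4.9 kcal/mol, and the trifluoromethoxy member lies lower.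

On paper, the trifluoromethoxy member's reaction forwards and the ethoxycarbonyl member's backwards add up to an exchange, whose energy is the trifluoromethoxy member's reaction energy less the ethoxycarbonyl member's.

On going from M06-2X/def2-TZVP to ωB97M-V/def2-TZVP the reaction energy of the ethoxycarbonyl member shifts by +2.0 kcal/mol, the one of the trifluoromethoxy member by +2.1 kcal/mol; the difference was -5.0 kcal/mol and becomes -4.9 kcal/mol: a change of 0.1 kcal/mol.

Within the class (399 counted pairs from 336 reactions), a reaction energy shifts by 2.1 kcal/mol in the median, a difference by 0.2 kcal/mol (sizes only); eight in ten differences change by 0.6 kcal/mol at most; 296 pairs can be ranked at M06-2X/def2-TZVP, and at ωB97M-V/def2-TZVP the ranking is unchanged in 273, reversed in none and lost, as too close, in 23; that count includes this pair.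

For a pair of the class that was not counted, the difference at M06-2X/def2-TZVP is kept as the estimate at ωB97M-V/def2-TZVP, with 0.6 kcal/mol either way covering eight cases out of ten; the lower member stays the lower in 273 of 296 pairs that can be ranked; single reaction energies are shifted at least twice as much, 2.1 kcal/mol against 0.2 kcal/mol in the median; agreement between the two settings is counted; the accuracy of either level is a separate matter.

For this pair the rule is off by 0.1 kcal/mol, a miss within the 0.6 kcal/mol that covers eight pairs in ten; the ranking is the same both times: the trifluoromethoxy member lies lower at M06-2X/def2-TZVP and at ωB97M-V/def2-TZVP.

How often such an estimate holds was counted on some computed cases of the class; for further cases it may hold less often.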